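Two bonds have to be made in `[F:6][C:4][F:9].O=C(C(F)(F)F)[C:5]#[C:2]c1ccccc1>>O=C(C(F)(F)F)[C:5]1=[C:2](c2ccccc2)[C@:4]1([F:6])[F:9]`: C4-C5 and C4-C2. None is drawn as breaking. C5-C2 is drawn triple on the left and double on the right. C4 carries F6 and F9, C2 carries a phenyl ring, and C5 carries the carbonyl carbon with its trifluoromethyl group. The product is drawn with a three-membered ring. The step drawn here, read from left to right, is an addition of a singlet carbene to an alkyne (a cyclopropene forms).

How high is the barrier to this step? A chemist planning it wants one figure, yet the same saddle point can be quoted in several ways, all of them correct. How far does the figure move with the kind of energy? How far does it move with the method used on the same geometries? And where does the step end?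

Start with the bare electronic energy. Barriers are counted from the separated molecules; unless something else is named they are given in electronic energy, in the gas phase, at ωB97M-V/def2-TZVP//B3LYP-D3(BJ)/def2-SVP. Counted that way, the step has a barrier in electronic energy above the separated molecules at ωB97M-V/def2-TZVP//B3LYP-D3(BJ)/def2-SVP in the gas phase that comes to 11.2 kcal/mol.

Now the other kinds of energy, one at a time. With zero-point energy in the count, the same saddle point has a barrier in electronic energy with zero-point energy above the separated molecules at ωB97M-V/def2-TZVP//B3LYP-D3(BJ)/def2-SVP in the gas phase that comes to 12.0 kcal/mol. Enthalpy is the next kind, and here the step has a barrier in enthalpy above the separated molecules at ωB97M-V/def2-TZVP//B3LYP-D3(BJ)/def2-SVP in the gas phase that comes to 11.7 kcal/mol. Free energy comes next, and the harmonic treatment gives a barrier in free energy (harmonic, 1 atm) above the separated molecules at ωB97M-V/def2-TZVP//B3LYP-D3(BJ)/def2-SVP in the gas phase that comes to 22.4 kcal/mol.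

The soft vibrations can be handled in another way. The treatment of low modes after Grimme places each vibration's entropy between that of a harmonic oscillator and that of a free rotor, the softer the vibration the closer to the rotor, while zero-point energy and enthalpy stay harmonic. Handled this way, the step has a barrier in free energy (low modes after Grimme, 1 atm) above the separated molecules at ωB97M-V/def2-TZVP//B3LYP-D3(BJ)/def2-SVP in the gas phase that comes to 23.7 kcal/mol.

The standard state is the last thing to change among the kinds of energy. On the new standard state, the harmonic treatment gives a barrier in free energy (harmonic, 1 M) above the separated molecules at ωB97M-V/def2-TZVP//B3LYP-D3(BJ)/def2-SVP in the gas phase that comes to 20.6 kcal/mol. The low-mode treatment, on that same standard state, gives a barrier in free energy (low modes after Grimme, 1 M) above the separated molecules at ωB97M-V/def2-TZVP//B3LYP-D3(BJ)/def2-SVP in the gas phase that comes to 21.9 kcal/mol.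

The method is the other thing to vary, with the structures left as they are. Side by side, on the geometries optimised at B3LYP-D3(BJ)/def2-SVP, the saddle point's and those of the minima on both sides, the barrier in electronic energy above the separated molecules in the gas phase comes to 4.5 kcal/mol at B3LYP-D3(BJ)/def2-SVP, 2.7 kcal/mol at B3LYP-D3(BJ)/6-31G(d), 10.2 kcal/mol at M06-2X/def2-TZVP, 11.1 kcal/mol at ωB97X-D/def2-TZVP and 11.2 kcal/mol at ωB97M-V/def2-TZVP. Set against the level that supplied the geometries, going from B3LYP-D3(BJ)/def2-SVP to B3LYP-D3(BJ)/6-31G(d)//B3LYP-D3(BJ)/def2-SVP, in electronic energy in the gas phase, lowers the barrier, counted from the separated molecules, by 1.8 kcal/mol. On the same comparison, going from B3LYP-D3(BJ)/def2-SVP to M06-2X/def2-TZVP//B3LYP-D3(BJ)/def2-SVP, in electronic energy in the gas phase, raises the barrier, counted from the separated molecules, by 5.7 kcal/mol. The third comparison runs the same way: going from B3LYP-D3(BJ)/def2-SVP to ωB97X-D/def2-TZVP//B3LYP-D3(BJ)/def2-SVP, in electronic energy in the gas phase, raises the barrier, counted from the separated molecules, by 6.6 kcal/mol.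

Where does the step lead? The step shows a -51.2 kcal/mol reaction energy in electronic energy between the minima at the two ends of the path at B3LYP-D3(BJ)/def2-SVP in the gas phase. It also shows a -46.7 kcal/mol reaction energy in electronic energy between the minima at the two ends of the path at ωB97M-V/def2-TZVP//B3LYP-D3(BJ)/def2-SVP in the gas phase.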